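`C[SiH:8](C)[C:5](c1ccccc1F)=[O:3]`

The bonds to be made and broken, Si8-O3 and Si8-C5, stand in this reaction: `C[SiH:8](C)[C:5](c1ccccc1F)=[O:3]>>C[SiH:8](C)[O:3][C:5]c1ccccc1F`. The step drawn here, read from left to right, is a 1,2-shift of silicon from carbon to oxygen in an acylsilane. The left-hand molecule, `C[SiH:8](C)[C:5](=[O:3])c1ccccc1F`, is an acylsilane whose carbonyl carbon C5 is double-bonded to O3 and single-bonded to Si8 and to a benzene ring. That ring bears one fluorine, at the ortho position, on the ring carbon next to the one attached to C5. Besides C5, Si8 carries one hydrogen and two methyl groups. The right-hand molecule, `C[SiH:8](C)[O:3][C:5]c1ccccc1F`, is a siloxycarbene. On this side Si8-O3 is the new bond, and Si8-C5 is gone. C5-O3 drops to a single bond, and O3, a terminal atom on the left, now links Si8 to C5. The carbene centre is C5, bonded as drawn to O3 and the ring carbon and to no third atom, and it carries no hydrogen. The two molecules are isomers, and neither carries a formal charge. The comparison is of electronic energies in the gas phase; both levels are run on one set of geometries, from B3LYP-D3(BJ)/def2-SVP; reaction energies are differences between the reactant and the product, each at its lowest located minimum. This step's reaction energy is 32.4 kcal/mol at B3LYP-D3(BJ)/def2-SVP and 28.0 kcal/mol at B3LYP-D3(BJ)/def2-TZVP, a shift of -4.4 kcal/mol. Among the 105 steps counted for this class, the median shift is -3.7 kcal/mol and eight of ten fall between -4.2 kcal/mol and -3.3 kcal/mol; this step is among those counted and lies under that span. For a further step in this class, the estimate of the reaction energy at B3LYP-D3(BJ)/def2-TZVP is the value at B3LYP-D3(BJ)/def2-SVP less 3.7 kcal/mol, allowing 0.5 kcal/mol (how far the span above reaches from its median); what the margin covers is the shift's spread among the counted steps, not the error of either level. On this step: 32.4 kcal/mol less 3.7 kcal/mol gives 28.7 kcal/mol, where B3LYP-D3(BJ)/def2-TZVP gives 28.0 kcal/mol; the difference, 0.7 kcal/mol, is outside the margin.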